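`N#CC/[CH:4]=[CH:8]/[CH2:2][B:5](Cl)Cl>>N#CC[C@H:4]([CH:8]=[CH2:2])[B:5](Cl)Cl`

`CC(C)(C)O/[CH:4]=[CH:8]/[CH2:2][B:5](Cl)Cl>>CC(C)(C)O[C@H:4]([CH:8]=[CH2:2])[B:5](Cl)Cl`

Each of the two reactions drawn here, read from left to right, is a 1,3-borotropic shift of an allylboron compound.

The cyanomethyl member and the tert-butoxy member share the same three-carbon chain and the same boron atom. In each reactant, B5 carries two chlorine atoms and sits on the methylene carbon C2. C2 is joined to C8, and C8 is joined to C4 by a double bond, drawn trans. The same bond changes are drawn in both reactions: B5-C4 forms and B5-C2 breaks, so the boron ends up at the other end of the chain. C2-C8 rises to a double bond, and C8-C4 drops to a single bond.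

The one group that is changed sits on C4, an atom that gains a bond to boron. In the cyanomethyl member, C4 carries a methylene group that ends in a cyano group. In the tert-butoxy member, C4 carries an oxygen atom, which in turn bears a tert-butyl group. Each product has a terminal vinyl group made up of C8 and C2. That vinyl group stands on C4, which also carries a hydrogen atom, B5 with its two chlorine atoms, and the changed group, and is drawn as a stereocentre.

The numbers compared are electronic energies in the gas phase; each structure is the one optimised at B3LYP-D3(BJ)/def2-SVP, whatever the level of its energy; no lower barrier is named where the two lie within 1.0 kcal/mol; a barrier means, for both members, the height above the reactant at its lowest located minimum.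

The barriers at B3LYP/def2-SVP are 27.1 kcal/mol for the cyanomethyl member and 29.3 kcal/mol for the tert-butoxy member; the gap is 2.2 kcal/mol, and the lower barrier is the cyanomethyl member's.

At B3LYP-D3(BJ)/def2-SVP, the cyanomethyl member has a barrier of 24.7 kcal/mol and the tert-butoxy member one of 26.9 kcal/mol, a gap of 2.2 kcal/mol with the cyanomethyl member as the lower.

With the change of level the cyanomethyl member's barrier moves by -2.4 kcal/mol and the tert-butoxy member's by -2.4 kcal/mol; the gap, the tert-butoxy member's barrier less the cyanomethyl member's, stays at +2.2 kcal/mol: unchanged to the tenth.

Among 130 counted pairs that 95 reactions of the class form, the median size of a barrier's move is 2.5 kcal/mol, that of a gap's move 0.6 kcal/mol; 1.1 kcal/mol or less is the move of eight gaps in ten; of the 90 pairs whose gap is called at B3LYP/def2-SVP, the order at B3LYP-D3(BJ)/def2-SVP is the same in 83, the reverse in none and too close to call in 7; this pair is among those counted.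

Should a further pair of this class come up, what the gap is at B3LYP/def2-SVP serves as the estimate at B3LYP-D3(BJ)/def2-SVP, and eight of ten stay within 1.1 kcal/mol of that; the barriers themselves move at least twice as far: 2.5 kcal/mol in the median against 0.6 kcal/mol; none of these numbers says how accurate either level is.

With 0.0 kcal/mol, the move of this pair's gap lies within the allowance of 1.1 kcal/mol; the order of the two holds, with the cyanomethyl member the lower at B3LYP/def2-SVP as at B3LYP-D3(BJ)/def2-SVP.

How often such an estimate holds was counted on some computed cases of the class; for further cases it may hold less often.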